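The starting ether `Brc1ccc(/[CH:4]=[CH:7]\[CH2:3][O:1][CH:9]=[CH2:2])cc1` holds an allyl unit and a vinyl unit joined through one oxygen. O1 is bonded to the methylene carbon C3 on one side and to the vinyl carbon C9 on the other. C9 carries a double bond to the terminal methylene C2. C3 is joined to C7, and C7 is doubly bonded to C4, which bears the bromophenyl ring; the double bond is drawn cis. The chain from C2 through C9, O1, C3 and C7 to C4 counts six atoms, so its two ends can meet. In the product `Brc1ccc([C@@H:4]([CH2:2][CH:9]=[O:1])[CH:7]=[CH2:3])cc1` the bond C2-C4 forms and O1-C3 breaks. C9-O1 rises to a double bond, which gives the aldehyde, and C3-C7 rises to a double bond, which gives the new vinyl group. C2-C9 drops to a single bond, and C7-C4 drops to a single bond. C4 becomes a stereocentre that carries the aryl ring.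

The fork lies in the shape of the ring of six reacting atoms. One path goes by the name chair, the other by the name boat, and both change the same bonds and reach the same product.

From the structures alone, the forecaster reasoned that the cis geometry would push the aryl group toward a pseudoaxial place in the chair. It reasoned that the chair would still keep the two fragments staggered. The boat was expected to eclipse the partial bonds and, mistakenly, to eclipse the hydrogens on C3 and C9 and to carry the aryl group close to the oxygen and to C9; in a boat it is C7 that faces C9, and the cis aryl group points away from C9. Conjugation of the ring with C4 should be open to either shape, in the forecaster's view, and should separate the paths little. The forecaster expected that the chair would have the lower barrier, by a moderate gap.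

For the energies, what follows is electronic energy at ωB97M-V/def2-TZVP on geometries from B3LYP-D3(BJ)/def2-SVP in the gas phase wherever nothing else is named, with each barrier counted from the reactant at its lowest located minimum. On the question of which barrier lies below the other, the blind forecast that the chair path would have the lower barrier holds: the barrier in electronic energy above the reactant at its lowest located minimum at ωB97M-V/def2-TZVP//B3LYP-D3(BJ)/def2-SVP in the gas phase on the chair path, 36.2 kcal/mol, is lower than that on the boat path, 40.8 kcal/mol. The blind forecast of 3.0 kcal/mol for the gap by which the chair path would lie below the other, both barriers taken in electronic energy above the reactant at its lowest located minimum at ωB97M-V/def2-TZVP//B3LYP-D3(BJ)/def2-SVP in the gas phase, came out 1.6 kcal/mol too small, which counts as a hit.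

In the calculation, the barrier in electronic energy above the reactant at its lowest located minimum at ωB97M-V/def2-TZVP//B3LYP-D3(BJ)/def2-SVP in the gas phase of the chair path lies 4.6 kcal/mol below that of the boat path, and the chair path is favoured over the boat path, of the paths computed. The end point is shared: the reaction energy in electronic energy between the separate, relaxed molecules of the two sides at ωB97M-V/def2-TZVP//B3LYP-D3(BJ)/def2-SVP in the gas phase on the boat path, -15.7 kcal/mol, and that on the chair path, -15.7 kcal/mol, are about the same.

What sets the two saddle points apart is then a matter of geometry and charge. As a convention, the bond orders are of Wiberg's kind, in the IAO basis and the charges are IAO charges, at B3LYP-D3(BJ)/def2-SVP. On both paths the question of sequence has the same answer: at the chair transition state, O1-C3 is further along than C2-C4, and at the boat transition state, O1-C3 is further along than C2-C4. As to position along the path, the transition state is central in both paths. For the charges, the two paths are about the same in the charge on O1, the charge on C3 and the charge on C4, all at the transition state. The optimised structures differ in the two partial bonds. For the breaking bond, O1-C3 at the chair transition state, 1.98 Å, is shorter than that bond at the boat transition state, 2.04 Å. For the forming bond, C2-C4 at the chair transition state, 2.42 Å, is shorter than that bond at the boat transition state, 2.50 Å. Which forming-bond distance goes with which barrier in this pair?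

In this pair the lower barrier in electronic energy above the reactant at its lowest located minimum at ωB97M-V/def2-TZVP//B3LYP-D3(BJ)/def2-SVP in the gas phase goes with the shorter C2-C4 distance at the transition state.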